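Note to self on one open-chain step. Start with the groups, as drawn in `C[C:4](C)=[C:6](/[C:5](N)=C/O)[NH2:2]>>C[C:4](C)([C-:6]=[NH2+:2])/[C:5](N)=C/O`: C4 carries two methyl groups and a double bond to C6, C6 carries the amino group of N2 and the bond to C5, and C5 carries another amino group, unlabelled, plus a double bond to an unlabelled carbon with a hydroxyl group and one hydrogen. Neither C4 nor C6 has a hydrogen as drawn, and the reactant has no formal charges. Four bonds change in this step, among three carbons and one nitrogen. Steps of two public data sets, computed anew, with the same pattern of forming, breaking and order-changing bonds between the same elements make up its class. The two sides are isomers, and no hydrogen changes its atom. C5 is the atom that changes partner: C6-C5 breaks and C5-C4 forms, so C5 ends on the neighbouring carbon, still with its amino group and its double bond to the carbon bearing the hydroxyl group. C6-C4 drops to a single bond, and C6-N2 rises to a double bond. At the saddle point C4, C5 and C6 form a three-membered ring, and C6-N2, a bond that changes, lies outside that ring. New in the product: C4 bears four carbons, its two methyl groups, C5 and C6; C6 has only two neighbours, C4 and N2, and carries a formal minus charge; N2 keeps its two hydrogens and carries a formal plus charge. Electronic energies in the gas phase, barriers from the minimum at the reactant end of the path; both levels on geometries from B3LYP-D3(BJ)/def2-SVP. 0.0 kcal/mol: by so much this step's barrier moves from M06-2X/def2-TZVP, 70.0 kcal/mol, to ωB97M-V/def2-TZVP, 70.0 kcal/mol. Of its class 116 steps are computed alike: for them that move has a median of -0.3 kcal/mol, and eight of ten lie between -1.1 kcal/mol and +0.6 kcal/mol: this step lies inside that span. Between M06-2X/def2-TZVP and ωB97M-V/def2-TZVP the class's median move is small, -0.3 kcal/mol: on a next step of this class computed alike it is the allowance that counts: 0.9 kcal/mol around the barrier at M06-2X/def2-TZVP with the median added, as in eight of ten or more of these steps. This step's own sum, 69.7 kcal/mol, misses its barrier at ωB97M-V/def2-TZVP by 0.3 kcal/mol: within the allowance; with nothing added the two barriers lie 0.0 kcal/mol apart; this step is one of the 116 steps counted.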